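What could the forecaster see? I list it. The two reactants, `C[CH:7]1N(O)[C:9]1(C)[NH2:6]` and `[O:8]=[CH2:4]`. The product, `[H]/[N:6]=[C:9](/C)N(O)[CH:7](C)[CH2:4][OH:8]`. The bonds that change, the level, the medium. What could it not see? Any number of the calculation.

I read the drawings myself. In the reactant C7 and C9 sit in a three-membered ring, closed by a nitrogen that bears a hydroxyl group. C9 also carries a methyl group and the amino nitrogen N6, and H6 is bonded to N6. The other reactant has only C4 and O8 as heavy atoms. In the product the small ring is gone. C7-C9 breaks. C7-C4 forms. N6-H6 breaks. O8-H6 forms. C9-N6 rises to a double bond, and C4-O8 drops to a single bond. I count the reacting atoms: H6, N6, C9, C7, C4, O8. Six atoms, one ring at the saddle point.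

Now the forecaster's reasoning. The forecaster pictured a single cyclic event with all six atoms tied into it. It reasoned that the ring bond between C7 and C9 would act as the electron source, so that C7 would attack C4 while H6 would be handed to O8. For the barrier, the forecaster argued that a carbon-carbon single bond would have to be given up while a proton changes partners. It thought that the small carbonyl partner should be a poor one for such a step in the gas phase. It expected the opening of the small ring to moderate the cost. For the geometry, the forecaster expected C7-C9 to be stretched beyond a normal single bond but not severed. It expected O8-H6 to be partly made and longer than a normal hydroxyl bond. For the position, the forecaster reasoned that the energy released should be balanced by the difficulty of breaking the ring bond, so that the transition state would lie between the two sides.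

I turn to the calculation, geometry first. The saddle point shows lengths of 2.06 Å for C7-C4 and 1.55 Å for O8-H6 and 2.08 Å for C7-C9 and 1.08 Å for N6-H6 at the transition state. How far has each bond come there? I need a convention: the charges are IAO charges and the bond orders are of Wiberg's kind, in the IAO basis, at B3LYP-D3(BJ)/def2-SVP on the data set's geometries. For the two carbon-carbon bonds: C7-C9 has made 72% of its change in bond order at the transition state, and C7-C4 has made 53% of its change in bond order. For the two bonds to H6: N6-H6 has made 25% of its change in bond order, and O8-H6 has made 23% of its change in bond order. Over the whole set, the four forming and breaking bonds have made 43% of their change in bond order on average. The calculation also gives a synchronicity of 0.70 at the transition state.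

Next, where does the charge lie? The calculation puts a charge of -0.56 e on O8 at the transition state and a charge of 0.34 e on C9.

Now the energies, and again a convention comes before them: unless something else is named, an energy here is an electronic energy at B3LYP-D3/TZVP in the gas phase, and a barrier is counted from the separate reactants, each as the data set optimised it on its own. The saddle point and the energies, at B3LYP-D3/TZVP, come from the RGD1 data set, which assigned the saddle point to this reaction with a trained classifier and reports no path followed from it at a DFT level; ours, on the data set's geometries, are the bond orders and charges, at B3LYP-D3(BJ)/def2-SVP. The calculation gives a 27.7 kcal/mol barrier in electronic energy at B3LYP-D3/TZVP in the gas phase (above the separate reactants, each as the data set optimised it on its own). For the two sides it gives a reaction energy in electronic energy at B3LYP-D3/TZVP in the gas phase (between the molecules of the two sides, each as the data set optimised it on its own) that comes to -40.4 kcal/mol. For the way back it gives a reverse barrier in electronic energy at B3LYP-D3/TZVP in the gas phase (above the product as the data set optimised it on its own) that comes to 68.0 kcal/mol.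

I go through the verdicts one by one. On the ring bond: the blind forecast of 2.05 Å for C7-C9 at the transition state is 0.03 Å shorter than the calculated value and counts as a hit. On the bond from O8 to H6: the forecast of 1.35 Å for O8-H6 is 0.20 Å shorter than the calculated value. On the position of the saddle point: the blind forecast that the transition state would be central holds: the transition state is central. On the height of the barrier: the blind forecast of 32.0 kcal/mol for the barrier in electronic energy at B3LYP-D3/TZVP in the gas phase (above the separate reactants, each as the data set optimised it on its own) lies 4.3 kcal/mol over the calculated value.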